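Start with what is drawn. The diene `CO[C:3]([CH:4]=[CH2:7])=[CH2:6]` carries a methoxy group on C3. C3 is bonded to the methylene end C6 and to C4, and C4 runs on to the other methylene end, C7. The aldehyde `FC[CH:8]=[O:1]` has a fluoromethyl group on its carbonyl carbon C8, and O1 is the carbonyl oxygen.

The diene has two ends and the carbonyl has two ends, so the drawing leaves two ways to join them. The meta connection, `CO[C:3]([CH:4]=[CH2:7])=[CH2:6].FC[CH:8]=[O:1]>>CO[C:3]1=[CH:4][CH2:7][O:1][C@H:8](CF)[CH2:6]1`, forms C6-C8 and C7-O1. The para connection, `CO[C:3]([CH:4]=[CH2:7])=[CH2:6].FC[CH:8]=[O:1]>>CO[C:3]1=[CH:4][CH2:7][C@H:8](CF)[O:1][CH2:6]1`, forms C7-C8 and C6-O1. On every path C3-C4 rises to a double bond, while C3-C6, C4-C7 and C8-O1 drop to single bonds. At each transition state the reacting atoms form a ring of six atoms. Each connection also comes in an endo and an exo form, which gives four paths: endo meta to `COC1=CCO[C@H](CF)C1`, endo para to `COC1=CC[C@H](CF)OC1`, exo para to `COC1=CC[C@@H](CF)OC1` and exo meta to `COC1=CCO[C@@H](CF)C1`. The endo and exo products of each connection are drawn as mirror images, but the hand drawn is arbitrary, as each path gives both enantiomers.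

The forecaster reasoned that the methoxy group would push electron density through the diene and make C6 the most nucleophilic carbon. It reasoned that the fluoromethyl group would make C8 still more electrophilic and that O1 would be the nucleophilic end of the aldehyde. The forecaster argued that pairing C6 with C8 and C7 with O1 would be the best match, and that both meta paths would have barriers below both para paths. The forecaster thought that the fluoromethyl group would gain nothing from the endo arrangement and would only get in the way there. The forecaster judged that each exo path would lie below its endo partner, by a gap smaller than the gap between meta and para.

Energies are given in electronic energy at ωB97M-V/def2-TZVP//B3LYP-D3(BJ)/def2-SVP in the gas phase and a barrier is counted from the separated molecules, unless something else is named. On the order of the four barriers, the blind forecast that the barriers would rise in the order the exo meta path, the endo meta path, the exo para path and the endo para path does not hold: in rising order of the barrier in electronic energy above the separated molecules at ωB97M-V/def2-TZVP//B3LYP-D3(BJ)/def2-SVP in the gas phase: the endo meta path, 18.2 kcal/mol; the exo meta path, 20.5 kcal/mol; the endo para path, 27.1 kcal/mol; the exo para path, 28.7 kcal/mol.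

Now the bonds at each transition state. The bond orders are of Wiberg's kind, in the IAO basis, at B3LYP-D3(BJ)/def2-SVP. Here are the two new bonds of the meta connection: C6-C8 has made 55% of its change in bond order at the transition state of the endo meta path, and C7-O1 has made 27% of its change in bond order. The exo form makes the same pair: C6-C8 has made 58% of its change in bond order at the transition state of the exo meta path, and C7-O1 has made 24% of its change in bond order. On the para connection the carbon-carbon bond joins C7 to C8: C7-C8 has made 52% of its change in bond order at the transition state of the endo para path, and C6-O1 has made 34% of its change in bond order. The exo form of that connection reads alike in its bonds: C7-C8 has made 50% of its change in bond order at the transition state of the exo para path, and C6-O1 has made 34% of its change in bond order.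

Setting the two meta forms against each other, the endo meta path is favoured over the exo meta path, of the paths computed, and the barrier in electronic energy above the separated molecules at ωB97M-V/def2-TZVP//B3LYP-D3(BJ)/def2-SVP in the gas phase of the endo meta path lies 2.3 kcal/mol below that of the exo meta path. Across the two endo forms, the barrier in electronic energy above the separated molecules at ωB97M-V/def2-TZVP//B3LYP-D3(BJ)/def2-SVP in the gas phase of the endo meta path lies 8.9 kcal/mol below that of the endo para path. The series as a whole shows a range of 10.5 kcal/mol between the lowest and the highest value of the barrier in electronic energy above the separated molecules at ωB97M-V/def2-TZVP//B3LYP-D3(BJ)/def2-SVP in the gas phase in the series.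

What separates the saddle points? As for where each one stands along its path, the transition state is central in all four paths. Within the meta pair, at the transition state of the endo meta path, C7-O1 is less advanced than C6-C8, and at the transition state of the exo meta path, C6-C8 is further along than C7-O1. Within the para pair, at the transition state of the endo para path, C6-O1 is less advanced than C7-C8, and at the transition state of the exo para path, C7-C8 is further along than C6-O1. How evenly do the two new bonds come along? In rising order of the synchronicity at the transition state: the exo meta path, 0.58; the endo meta path, 0.66; the endo para path, 0.80, and the exo para path, 0.81, about the same.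

Now the reaction energies. In rising order of the reaction energy in electronic energy between the separate, relaxed molecules of the two sides at ωB97M-V/def2-TZVP//B3LYP-D3(BJ)/def2-SVP in the gas phase: the endo meta path, -30.4 kcal/mol, and the exo meta path, -30.4 kcal/mol, and the endo para path, -29.5 kcal/mol, and the exo para path, -29.5 kcal/mol, about the same.

A second set of barriers comes from the level of the geometries: an 11.3 kcal/mol barrier in electronic energy above the separated molecules at B3LYP-D3(BJ)/def2-SVP in the gas phase on the endo meta path and a 14.5 kcal/mol barrier in electronic energy above the separated molecules at B3LYP-D3(BJ)/def2-SVP in the gas phase on the exo meta path. The para pair comes to a 20.5 kcal/mol barrier in electronic energy above the separated molecules at B3LYP-D3(BJ)/def2-SVP in the gas phase on the endo para path and a 22.1 kcal/mol barrier in electronic energy above the separated molecules at B3LYP-D3(BJ)/def2-SVP in the gas phase on the exo para path.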